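How high is the barrier for the one new carbon-carbon bond in this step?

Read from left to right, the drawn structures are these: `O(c1[c:9]c(C(c2ccc(OC)cc2)=O)c(C)cc(c1=O)O)C[CH:3]=[CH2:8]>>c1c(O)c(c2[c:9]([C@@H:3]([CH2:8])CO2)c(c1C)C(=O)c1ccc(OC)cc1)=O`. The change drawn is a closure of a five-membered ring by an aryl radical at an allyl group.

Which bonds have to change? One bond forms: C3-C9. C8-C3 drops to a single bond, and in the product C8 is a methylene end on C3.

What sits around the reacting atoms? The reactant is built on a seven-membered ring. Its member C9 bears no substituent and carries the unpaired electron as drawn. One neighbour of C9 holds the oxygen of the allyl group, and the other holds the ketone carbon of the methoxybenzoyl group. C3 is the inner alkene carbon, joined to the methylene group on that oxygen, and C8 is the terminal alkene carbon.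

How far apart are C3 and C9 at the saddle, and what has become of C8-C3 there? The optimised saddle point shows C3-C9 at 2.45 Å at the transition state and a C8-C3 distance of 1.33 Å at the saddle point. The comparison for the alkene bond is a C8-C3 distance of 1.32 Å at the start of the path.

What do the two bonds look like in the closed ring? The closed ring has a C3-C9 separation of 1.54 Å at the path's product end and a C8-C3 distance of 1.48 Å at the path's product end.

What does the step cost in energy? For the energies, gas-phase free energy (Grimme's treatment of low modes, 1 atm and 298 K) is meant, measured from the starting minimum. Both energies and geometries were produced by the neural network potential OrbMol v2. The calculation returns a barrier that comes to 1.8 kcal/mol. A single initial conformer lies behind the barrier.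

What energy separates the two sides? They differ by a reaction energy that comes to -28.6 kcal/mol from the first minimum to the last. The potential mimics ωB97M-V in def2-TZVPD.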